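`CO[C@:4]12[CH:6]=[CH:3][C@H:9]([O:11][C:2]1=O)[CH:8]=[C:1]2c1cccs1`

The question is what each side of this step consists of and which bonds between labelled atoms are gone on the product side. As drawn, a methoxy group sits on C4 and a thiophene ring on the neighbouring C1 in the reaction `CO[C@:4]12[CH:6]=[CH:3][C@H:9]([O:11][C:2]1=O)[CH:8]=[C:1]2c1cccs1>>CO[c:4]1[cH:6][cH:3][cH:9][cH:8][c:1]1-c1cccs1.O=[C:2]=[O:11]`. The step drawn here, read from left to right, is a retro-Diels-Alder loss of carbon dioxide from the bicyclic adduct of a 2-pyrone and an alkyne.

The reactant is a bridged lactone. Its bridgehead carbons are C4 and C9, and three bridges of two atoms each join them: C6 and C3, C1 and C8, and C2 and O11. C2 is the carbonyl carbon of the lactone and is bonded to C4, while O11 is the ring oxygen and is bonded to C9. C4 bears no hydrogen: its four partners are the methoxy oxygen, C2, C6 and C1. C9 bears one hydrogen beside O11, C3 and C8. C6-C3 and C1-C8 are the double bonds of the reactant.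

One product is a benzene ring made of C4, C6, C3, C9, C8 and C1, with the methoxy group and the thiophene ring on adjacent carbons. The other product is carbon dioxide, made of C2, O11 and the carbonyl oxygen of the lactone.

C4-C2 and C9-O11 break, and no new connection between atoms appears on the product side. C4-C6, C4-C1, C3-C9 and C9-C8, single in the reactant, gain double-bond character in the benzene ring, where C6-C3 and C1-C8 stand as ring bonds too. O11-C2 rises to a double bond.

All energies are electronic energies in the gas phase; each reaction energy is taken between the separate, relaxed molecules of the two sides; both levels are run on one set of geometries, from B3LYP-D3(BJ)/def2-SVP. For this step the calculation gives a reaction energy of -51.6 kcal/mol at B3LYP-D3(BJ)/def2-SVP and of -56.9 kcal/mol at B3LYP-D3(BJ)/def2-TZVP, a shift of -5.3 kcal/mol. Among the 367 steps counted for this class, shifts run from -6.1 kcal/mol to -4.8 kcal/mol in eight cases of ten, with a median of -5.2 kcal/mol; among those counted, this step lies inside that span. Given a further step of the class, its reaction energy at B3LYP-D3(BJ)/def2-SVP less 5.2 kcal/mol stands for the one at B3LYP-D3(BJ)/def2-TZVP, give or take 0.9 kcal/mol, as far as that span reaches from the median; such a margin covers the move from one level to the other and says nothing of the error left at the second. Applied to this step, the rule turns -51.6 kcal/mol into -56.8 kcal/mol (less 5.2 kcal/mol); the calculation at B3LYP-D3(BJ)/def2-TZVP has -56.9 kcal/mol; the difference, 0.1 kcal/mol, is inside the margin. On the same geometries the more reliable ωB97M-V/def2-TZVP gives this step a reaction energy of -46.9 kcal/mol.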